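`CC[C:8](/C=[CH:3]\[C:7](=O)[NH2:1])=[O:5]`

The bonds to be made and broken, C8-C3, O5-H1, C7-C3 and N1-H1, all lie in this reaction as drawn: `CC[C:8](/C=[CH:3]\[C:7](=O)[NH2:1])=[O:5]>>CC[C:8]1([OH:5])C=[CH:3]1.O=[C:7]=[NH:1]`.

A class here gathers steps in which the same bonds change; in this step a carbon-carbon bond forms, a hydrogen-oxygen bond forms, a carbon-carbon bond breaks, a hydrogen-nitrogen bond breaks, a carbon-nitrogen single bond becomes a double bond and a carbon-oxygen double bond becomes a single bond; its fellow members are steps that start from one molecule, from a public data set, recomputed here. Membership goes by the changing bonds and by which of them share an atom, not by what else the molecule bears; the largest member has 10 non-hydrogen atoms.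

The starting molecule is one open chain with a ketone at one end and a primary amide at the other, joined through a carbon-carbon double bond drawn cis. C8 is the ketone carbon: it carries O5, an ethyl group and one end of the alkene. C3 is the far end of the alkene, a CH that holds C7. C7 is the amide carbon, with its carbonyl oxygen and N1, and N1 bears two hydrogens, one of them H1. H1 passes from N1 to O5: N1-H1 breaks and O5-H1 forms. C7-C3 breaks, and C3 takes up C8 in the new bond C8-C3. C8-O5 drops to a single bond and C7-N1 rises to a double bond. At the saddle point the reacting atoms form a ring of six atoms. Two molecules come out. One is `CC[C:8]1([OH:5])C=[CH:3]1`, a cyclopropene: its new three-membered carbon ring holds C8, C3 and the other alkene carbon, and C8 now bears a hydroxyl group beside the ethyl group. The other is `N=C=O`, isocyanic acid.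

Geometries from B3LYP-D3(BJ)/def2-SVP; on them electronic energies in the gas phase, barriers from the minimum at the reactant end of the path. This step's barrier reads 86.5 kcal/mol at M06-2X/def2-TZVP and 89.9 kcal/mol at ωB97M-V/def2-TZVP, a move by +3.4 kcal/mol. In its class, 60 steps computed alike, the same change comes to +0.2 kcal/mol in the median and to between -0.9 kcal/mol and +2.9 kcal/mol in eight of ten: this step lies over the upper end of that span. A small median move, +0.2 kcal/mol: the allowance is what to mind; what carries over to a next step computed alike is the barrier at M06-2X/def2-TZVP plus the class's median, with an allowance of 2.7 kcal/mol, as an estimate of the barrier at ωB97M-V/def2-TZVP: eight of ten or more of the counted steps lay inside. With nothing added this step's barrier at M06-2X/def2-TZVP lies 3.4 kcal/mol from the one at ωB97M-V/def2-TZVP; the class's median brings it to 86.7 kcal/mol, which is 3.2 kcal/mol off: outside the allowance. The 60 steps counted include this step.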